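`c1c[n:8][c:6]([N:7]=[N+:1]=[N-:4])cc1C1CC1`

Start with what's on the drawing. C6 carries the azide chain through N7, and the ring neighbour of C6 on one side is N8, the pyridine nitrogen. Along the bonds the labelled atoms run N8, C6, N7, N1, N4. N7 is the chain nitrogen bonded to the ring, N1 the central nitrogen with the formal plus charge, N4 the terminal nitrogen with the formal minus charge. N8 bears no substituent: its two bonds go to C6 and to a ring carbon with a hydrogen. The other ring neighbour of C6 also has a hydrogen. One carbon further round sits the cyclopropyl group, on the ring carbon three bonds from N8 whichever way you count. It is bonded to none of the labelled atoms.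

The reactant is `[N-]=[N+]=Nc1cc(C2CC2)ccn1`, with labels `c1c[n:8][c:6]([N:7]=[N+:1]=[N-:4])cc1C1CC1`. Its pyridine is a six-membered ring with one nitrogen, and the cyclopropyl group is a three-membered ring attached to it by a single bond.

The whole step: `c1c[n:8][c:6]([N:7]=[N+:1]=[N-:4])cc1C1CC1>>c1c[n:8]2[n:4][n:1][n:7][c:6]2cc1C1CC1`. The end of the chain bonds back to the ring nitrogen: N8-N4 forms. Nothing breaks as drawn. C6-N7 gains double-bond character, drawn single in the reactant and part of the new ring in the product. N1-N4 stays a bond between two nitrogens, now inside that ring.

The product is `c1cn2nnnc2cc1C1CC1`, with labels `c1c[n:8]2[n:4][n:1][n:7][c:6]2cc1C1CC1`. It is a fused bicycle: a five-membered ring of four nitrogens and one carbon shares a bond with a six-membered ring. Going round the new ring: N8, N4, N1, N7, C6, back to N8. N8 and C6 are the two atoms shared by the rings. The drawn product has no formal charges. The cyclopropyl group ends up on the same ring carbon as in the reactant, and the three ring hydrogens stay on their carbons. Reactant and product are isomers: no atom comes or goes.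

As drawn, this reaction is an azide-tetrazole ring closure; a card of that class is counted over 57 such reactions that we have computed ourselves, each with a path that joins its two ends; all of them start from a 2-azidopyridine with a group at position 4. The level is ωB97M-V/def2-TZVP//B3LYP-D3(BJ)/def2-SVP in the gas phase, the energies are electronic, and a barrier counts from the minimum at the reactant end of the path. Eight of ten barriers of the card lie between 19.7 kcal/mol and 20.4 kcal/mol; the median is 20.1 kcal/mol. As an estimate for a member left out, the median of the others has a mean absolute error of 0.2 kcal/mol; for 100% of the members it lies within two kcal/mol. This reaction's own estimate, made without it, is 20.1 kcal/mol. The barrier from the calculation itself is 20.0 kcal/mol. That lies inside the span of the card's middle eight tenths. The estimate missed by 0.1 kcal/mol, too high; that is about as large as the card's mean error of 0.2 kcal/mol. At the saddle point, N8-N4 measures 1.97 Å to 1.99 Å in eight of ten of the card's reactions, 1.98 Å by the card's estimate and 1.98 Å in the calculation. The saddle point is early, judged by how far the bond changes have come.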